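From the dichlorophenyl end of `Clc1c(ccc(c1)Cl)[C@H:2]([c:4]1c[nH][cH:3][c:6]1-[c:5]1[c:1](-[n:8]2cccc2)cc(c[cH:7]1)Cl)n1ccnc1`, molecule A, the walk passes through a branched carbon, which carries an imidazole ring and H2, to C4 of a pyrrole ring; C6 of that ring is bonded to C5 of a chlorinated benzene ring, and C1 of this benzene ring holds a second pyrrole ring through N8. From the isobutoxy end of `n1(-c2c[cH:13][c:14]([c:16]([CH3:18])c2)-[c:10]2[n:11](c3c([cH:12]2)sc(C(O)=O)c3)-[c:17]2cc(c(C(N)=O)cc2)OCC(C)C)ccnc1`, molecule B, the walk enters a benzene ring that also bears a primary amide, crosses from C17 to N11 of a pyrrole ring fused to a thiophene ring with a carboxylic acid, and reaches C10, which is bonded to C14 of a benzene ring bearing a methyl group and an imidazole ring. OrbMol v2 (a neural network potential) gave the geometries and energies. In each drawing the axis joins a five-membered pyrrole ring to a six-membered benzene ring. The step, each time, is the passage of two linked aromatic rings through one plane. At the moving part, the ring nitrogen of molecule B is bonded to axis atom C10, whereas the ring nitrogen of molecule A sits across its ring from C6. These molecules differ in more than the groups next to the axis. In molecule A, C6 belongs to the pyrrole ring and C5 to the benzene ring. Of the four atoms beside the axis of molecule A, C4 bears a branched alkyl carbon, C3 bears a hydrogen, C1 bears an aryl ring and C7 bears a hydrogen. In the flat form of molecule A C4 lines up with C7, and C3 with C1. At the start the twist about C6-C5 of molecule A is about 40°, at the transition state 3°, at the end about 50°. The group joined through C1-N8 of molecule A turns as well. On the edge where C4 of molecule A faces C7, the closest contact at the transition state is H2···H7 at 1.98 Å. The potential imitates ωB97M-V with def2-TZVPD. In molecule B, C10 belongs to the fused pyrrole ring and C14 to the benzene ring. Of the four atoms beside the axis of molecule B, C13 bears a hydrogen, C16 bears a methyl group, C12 bears a hydrogen and N11 bears an aryl ring. At the transition state C16 of molecule B faces C12 and C13 faces N11. At the start the twist about C14-C10 of molecule B is about 55°, at the saddle point 3°, at the end about 55°. A turn about N11-C17 of molecule B comes with the motion. Each molecule has a single computed transition state here, and more may exist. Where C16 of molecule B passes C12, H18···H12 closes to 2.01 Å at the transition state. Gas-phase electronic energy is meant, measured from the starting form. The turn crosses a 4.3 kcal/mol barrier for molecule A and a barrier of 11.0 kcal/mol for molecule B. A single starting conformer stands behind each barrier. The end of molecule A lies 1.5 kcal/mol above the start, and the step of molecule B ends 2.6 kcal/mol above its start. Molecule A passes over a barrier 6.7 kcal/mol lower than that of molecule B.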